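On seeing the two structures the forecaster thought of a thermal cycloaddition between a ketene and an aldehyde. Partner A is `CO[C:1](C)=[C:6]=O`, which bears C1 and C6, and partner B is `COCC[CH:2]=[O:9]`, which bears C2 and O9. In the first molecule C1 carries a methoxy group and a methyl group and is double-bonded to C6, which is double-bonded to its oxygen. In the second, C2 is the aldehyde carbon, double-bonded to O9 and attached to a two-carbon chain that ends in a methoxy group. The product has a four-membered lactone ring. C1-C2 and C6-O9 form, while C1-C6 and C2-O9 drop to single bonds.

The forecaster reasoned that C6 at the centre of the cumulated double bonds should be the electrophilic site and that O9 should be the nucleophilic partner. The forecaster expected C6-O9 to be a partly formed bond at the transition state, while C1-C2 would still be long. The forecaster thought the barrier should be raised by the methoxy group on C1, which it expected to donate into the ketene and dull the electrophilicity of C6. The forecaster judged the aldehyde an unactivated partner, since its ether oxygen would be too remote to take part. It assumed that no acid or metal would help to polarize the carbonyl group. The forecaster argued that a bimolecular step would pay in lost translational and rotational entropy, on top of the electronic cost of bending the ketene and pyramidalizing the aldehyde carbon. The forecaster inferred that all of these costs would fix the height of the free energy barrier. With one bond advanced and the other still long, the forecaster judged that the transition state should be central, midway along the reaction coordinate.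

The calculation now takes over with the path and its saddle point. The path has a single stage. For the carbon-carbon contact the optimised structure has a C1-C2 distance of 2.49 Å at the transition state. The forecast of 2.35 Å for C1-C2 is 0.14 Å shorter than the calculated value and counts as a hit. The closed ring then has a C1-C2 distance of 1.56 Å at the product end of the path. The contact between C6 and O9 stands at a C6-O9 distance of 1.67 Å at the transition state. The forecast of 1.85 Å for C6-O9 is 0.18 Å longer than the calculated value. In the closed ring this bond has a C6-O9 distance of 1.36 Å at the product end of the path.

Lengths give one view of the saddle point, and the electron distribution gives another. By bond order is meant the Wiberg bond order in the IAO basis, by charge the IAO charge, at B3LYP-D3(BJ)/def2-SVP. The bond order of C1-C2 at the transition state, 0.24, is smaller than that of C6-O9, 0.52. C1-C2 has covered 26% of the way to its product bond order at the transition state, while C6-O9 has covered 49% of the way to its product bond order. The two forming bonds have made 37% of their change in bond order on average. As for the place of the saddle point on the path, the blind forecast that the transition state would be central does not hold: the saddle point is early. The other two changing bonds stand at a bond order of 1.35 for C1-C6 at the transition state and a bond order of 1.27 for C2-O9. On C1 the calculation sets a charge of 0.01 e on C1 at the reactant end of the path beside a charge of 0.09 e on C1 at the transition state. On C2, a charge of 0.26 e on C2 at the reactant end of the path stands beside a charge of 0.23 e on C2 at the transition state. Between the two molecules, partner A has taken up 0.05 e of charge at the transition state, and partner B has given up 0.05 e of charge at the transition state.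

What remains is the energy of the step. Unless something else is named, an energy here is a free energy (harmonic, 1 M) at PBE0-D3(BJ)/def2-SVP on geometries from B3LYP-D3(BJ)/def2-SVP in the gas phase, and a barrier is counted from the separated molecules. The cost of reshaping the two molecules comes first: the electronic distortion energy of partner A at B3LYP-D3(BJ)/def2-SVP in the gas phase, 22.8 kcal/mol, is larger than that of partner B, 9.8 kcal/mol. Contact between the reshaped molecules brings an electronic interaction energy of -15.1 kcal/mol between the two distorted partners at the transition state at B3LYP-D3(BJ)/def2-SVP in the gas phase. The 22.8 kcal/mol of electronic energy to distort partner A, the 9.8 kcal/mol of electronic energy to distort partner B and the electronic interaction energy of -15.1 kcal/mol between them add up to the barrier of 17.5 kcal/mol in electronic energy above the separated molecules at B3LYP-D3(BJ)/def2-SVP in the gas phase. Across the whole step, from the reactants to the lactone, the computed balance is a reaction energy in free energy (harmonic, 1 M) between the separate, relaxed molecules of the two sides at PBE0-D3(BJ)/def2-SVP//B3LYP-D3(BJ)/def2-SVP in the gas phase that comes to -33.5 kcal/mol. For the climb to the saddle point, the free energy profile has a barrier in free energy (harmonic, 1 M) above the separated molecules at PBE0-D3(BJ)/def2-SVP//B3LYP-D3(BJ)/def2-SVP in the gas phase that comes to 27.8 kcal/mol. The blind forecast of 34.0 kcal/mol for the barrier in free energy (harmonic, 1 M) above the separated molecules at PBE0-D3(BJ)/def2-SVP//B3LYP-D3(BJ)/def2-SVP in the gas phase lies 6.2 kcal/mol over the calculated value.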